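`C[C@H:3]1[C:2](=[O:5])[CH2:7][CH:4]=[C:1]1C(F)(F)F`

C2 of each reactant carries the carbonyl oxygen O5 and sits between C3, which bears a methyl group, and C7, a methylene carbon. C7 is joined to C4, C4 is joined by a double bond to C1, and C1 is joined back to C3. The reactant as drawn is thus a five-membered carbon ring with a carbonyl group and one double bond in it, here in the trifluoromethyl member: `C[C@H:3]1[C:2](=[O:5])[CH2:7][CH:4]=[C:1]1C(F)(F)F`.

The reaction is the same throughout, and for that member it reads `C[C@H:3]1[C:2](=[O:5])[CH2:7][CH:4]=[C:1]1C(F)(F)F>>C/[CH:3]=[C:1](/C(F)(F)F)[CH:4]=[CH2:7].[C-:2]#[O+:5]`. Two bonds break, C3-C2 and C7-C2, and C2 leaves with O5 as carbon monoxide, `[C-]#[O+]`, with C2-O5 rising to a triple bond. The four carbons left behind open to a chain: C3-C1 rises to a double bond, C4-C7 rises to a double bond, and C1-C4 drops to a single bond. The diene of this member is `C=C/C(=C\C)C(F)(F)F`.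

What differs from member to member stands on C1. That atom is bonded directly to C3, one end of the C3-C2 bond, and it reaches C7 through C4. The atom attached to C1 sorts the members as drawn. In `C[C@H]1C(=O)CC=C1C(F)(F)F` it is a carbon that bears three fluorines. In the 4-chlorophenyl member, `C[C@@H]1C(=O)CC=C1c1ccc(Cl)cc1`, the 3,5-difluorophenyl member, `C[C@H]1C(=O)CC=C1c1cc(F)cc(F)c1`, and the phenyl member, `C[C@@H]1C(=O)CC=C1c1ccccc1`, it is a carbon of a phenyl ring, plain or with chlorine or fluorine on it. In `C[C@@H]1C(=O)CC=C1[Si](C)(C)C` it is a silicon that bears three methyl groups, and in `C[C@H]1C(=O)CC=C1Br` it is bromine itself.

Three questions stay open. How high is the climb to the loss of carbon monoxide in each member? Which other quantity changes along with that climb? And how far have C3-C2 and C7-C2 each come at the saddle point?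

For the energies that come next, barriers are counted from the reactant at its lowest located minimum; unless something else is named they are given in electronic energy, in the gas phase, at ωB97M-V/def2-TZVP//B3LYP-D3(BJ)/def2-SVP. Take the members in pairs. For the opening pair, the barrier in electronic energy above the reactant at its lowest located minimum at ωB97M-V/def2-TZVP//B3LYP-D3(BJ)/def2-SVP in the gas phase for the trifluoromethyl member, 58.5 kcal/mol, and that for the 4-chlorophenyl member, 59.5 kcal/mol, are about the same. Turning to the trimethylsilyl and bromo members, the barrier in electronic energy above the reactant at its lowest located minimum at ωB97M-V/def2-TZVP//B3LYP-D3(BJ)/def2-SVP in the gas phase for the trimethylsilyl member, 59.2 kcal/mol, and that for the bromo member, 59.4 kcal/mol, are about the same. For the remaining two, the barrier in electronic energy above the reactant at its lowest located minimum at ωB97M-V/def2-TZVP//B3LYP-D3(BJ)/def2-SVP in the gas phase for the 3,5-difluorophenyl member, 59.6 kcal/mol, and that for the phenyl member, 60.2 kcal/mol, are about the same. Across all six the calculation places a range of 1.7 kcal/mol between the lowest and the highest value of the barrier in electronic energy above the reactant at its lowest located minimum at ωB97M-V/def2-TZVP//B3LYP-D3(BJ)/def2-SVP in the gas phase in the series. Beside it stands a range of 1.8 kcal/mol between the lowest and the highest value of the barrier in electronic energy above the reactant at its lowest located minimum at B3LYP-D3(BJ)/def2-SVP in the gas phase in the series.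

Does the reaction energy vary along with the barrier? The opening pair has a reaction energy of 25.4 kcal/mol in electronic energy between the separate, relaxed molecules of the two sides at ωB97M-V/def2-TZVP//B3LYP-D3(BJ)/def2-SVP in the gas phase for the trifluoromethyl member and a reaction energy of 26.6 kcal/mol in electronic energy between the separate, relaxed molecules of the two sides at ωB97M-V/def2-TZVP//B3LYP-D3(BJ)/def2-SVP in the gas phase for the 4-chlorophenyl member. The next pair has a reaction energy of 27.6 kcal/mol in electronic energy between the separate, relaxed molecules of the two sides at ωB97M-V/def2-TZVP//B3LYP-D3(BJ)/def2-SVP in the gas phase for the trimethylsilyl member and a reaction energy of 25.0 kcal/mol in electronic energy between the separate, relaxed molecules of the two sides at ωB97M-V/def2-TZVP//B3LYP-D3(BJ)/def2-SVP in the gas phase for the bromo member. The remaining pair has a reaction energy of 26.4 kcal/mol in electronic energy between the separate, relaxed molecules of the two sides at ωB97M-V/def2-TZVP//B3LYP-D3(BJ)/def2-SVP in the gas phase for the 3,5-difluorophenyl member and a reaction energy of 26.9 kcal/mol in electronic energy between the separate, relaxed molecules of the two sides at ωB97M-V/def2-TZVP//B3LYP-D3(BJ)/def2-SVP in the gas phase for the phenyl member. Across the series the barrier in electronic energy above the reactant at its lowest located minimum at ωB97M-V/def2-TZVP//B3LYP-D3(BJ)/def2-SVP in the gas phase shows no usable straight-line relation with the reaction energy in electronic energy between the separate, relaxed molecules of the two sides at ωB97M-V/def2-TZVP//B3LYP-D3(BJ)/def2-SVP in the gas phase.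

The next place to look is the saddle point itself. How long is the bond between C3 and C2 there, member by member? In rising order of the length of C3-C2 at the transition state: the 3,5-difluorophenyl member, 2.00 Å, and the phenyl member, 2.01 Å, and the 4-chlorophenyl member, 2.02 Å, about the same; the trimethylsilyl member, 2.06 Å, and the trifluoromethyl member, 2.08 Å, and the bromo member, 2.09 Å, about the same. And what of the second breaking bond, C7-C2? In the optimised structures, C7-C2 at the transition state of the trifluoromethyl member, 2.25 Å, is longer than C3-C2, 2.08 Å. The picture for another member runs as follows: C3-C2 at the transition state of the 3,5-difluorophenyl member, 2.00 Å, is shorter than C7-C2, 2.29 Å.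

Lengths leave open how far each bond has changed in its own terms, and a bond order speaks to that. Here the bond orders are of Wiberg's kind, in the IAO basis, at B3LYP-D3(BJ)/def2-SVP. Staying with the 3,5-difluorophenyl member, C3-C2 stands at 52% of its change in bond order at the transition state of the 3,5-difluorophenyl member, and C7-C2 stands at 67% of its change in bond order. At the transition state of the 3,5-difluorophenyl member, C3-C2 is less advanced than C7-C2, and the transition state of the 3,5-difluorophenyl member is central. Turning to the trifluoromethyl member, C3-C2 stands at 56% of its change in bond order at the transition state of the trifluoromethyl member, and C7-C2 stands at 65% of its change in bond order. Of the whole saddle point in this member, the transition state of the trifluoromethyl member is late. The bromo member, with a single atom on C1, comes next: C3-C2 stands at 57% of its change in bond order at the transition state of the bromo member, and C7-C2 stands at 63% of its change in bond order. Of its saddle point, the transition state of the bromo member is central.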